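`c1ccc([C@@H:5]2[C:7](c3ncco3)=[CH:8][CH2:9][N:2]=[N:1]2)cc1`

Two bonds have to break in this step, C5-N1 and C9-N2, and no new link between separate atoms has to be made: `c1ccc([C@@H:5]2[C:7](c3ncco3)=[CH:8][CH2:9][N:2]=[N:1]2)cc1>>c1ccc(/[CH:5]=[C:7](/c2ncco2)[CH:8]=[CH2:9])cc1.[N:1]#[N:2]`. The ring has six members, in the order C5, C7, C8, C9, N2 and N1. C5 carries a phenyl group, C7 carries an oxazole ring, and C9 is the ring's methylene carbon. Everything else happens in bonds that are already there. In the drawn product C5-C7 rises to a double bond, C8-C9 rises to a double bond and C7-C8 drops to a single bond. N2-N1, drawn double in the ring, is drawn triple in the nitrogen molecule that leaves. As drawn, from left to right, this step is a retro-Diels-Alder loss of dinitrogen from a 3,6-dihydropyridazine to a diene.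

A synthetic chemist looking at this ring wants to know what it costs to lose that nitrogen, and a barrier always belongs to some level. The saddle point and the minima on both sides were optimised at B3LYP-D3(BJ)/def2-SVP. The energies at ωB97X-D/def2-SVP and B3LYP-D3(BJ)/6-31G(d) are single points on those structures. Unless something else is named, an energy here is an electronic energy at B3LYP-D3(BJ)/def2-SVP in the gas phase, and a barrier is counted from the reactant at its lowest located minimum. How far does the barrier differ when the level is swapped? How high does it stand at each level? What is the reaction energy at each of them?

One swap keeps the basis set and changes the functional, and that is the swap to take up. Going from B3LYP-D3(BJ)/def2-SVP to ωB97X-D/def2-SVP//B3LYP-D3(BJ)/def2-SVP, in electronic energy in the gas phase, raises the barrier, counted from the reactant at its lowest located minimum, by 6.0 kcal/mol.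

Now the barriers themselves, starting from the level that gave the structures. The ring reaches the saddle point over a barrier in electronic energy above the reactant at its lowest located minimum at B3LYP-D3(BJ)/def2-SVP in the gas phase that comes to 9.7 kcal/mol. The single point with the other functional comes out with a barrier in electronic energy above the reactant at its lowest located minimum at ωB97X-D/def2-SVP//B3LYP-D3(BJ)/def2-SVP in the gas phase that comes to 15.7 kcal/mol. The remaining single point keeps the functional of the geometry and takes another basis set. For this step the calculation there has a barrier in electronic energy above the reactant at its lowest located minimum at B3LYP-D3(BJ)/6-31G(d)//B3LYP-D3(BJ)/def2-SVP in the gas phase that comes to 8.6 kcal/mol.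

Now the other end of the step, the open diene and nitrogen set against the ring. The calculation starts with a -31.1 kcal/mol reaction energy in electronic energy between the separate, relaxed molecules of the two sides at B3LYP-D3(BJ)/def2-SVP in the gas phase. Next in the same order comes a -27.8 kcal/mol reaction energy in electronic energy between the separate, relaxed molecules of the two sides at ωB97X-D/def2-SVP//B3LYP-D3(BJ)/def2-SVP in the gas phase. The third entry is a -30.0 kcal/mol reaction energy in electronic energy between the separate, relaxed molecules of the two sides at B3LYP-D3(BJ)/6-31G(d)//B3LYP-D3(BJ)/def2-SVP in the gas phase. Outside that comparison, ωB97M-V/def2-TZVP, which benchmarks usually find more accurate, gives this step a barrier of 13.1 kcal/mol and a reaction energy of -34.7 kcal/mol on the same geometries.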